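`CC(C)O[C:3]1=[C:7](C(F)(F)F)[O:4][C:1](=[O:2])[C:5]1=[O:10]`

Which bonds have to go when this ring gives up carbon monoxide, and what stands on each side of the step?

The bonds to break are O4-C1 and C1-C5, in this reaction: `CC(C)O[C:3]1=[C:7](C(F)(F)F)[O:4][C:1](=[O:2])[C:5]1=[O:10]>>CC(C)O[C:3]([C:7](C(F)(F)F)=[O:4])=[C:5]=[O:10].[C-:1]#[O+:2]`.

The step drawn here, read from left to right, is a loss of carbon monoxide from a furan-2,3-dione to an alpha-oxoketene.

On the left stands one molecule, a five-membered ring of O4, C1, C5, C3 and C7. C1 and C5 are neighbouring carbonyl carbons, C1 bearing O2 and C5 bearing O10, and C3-C7 is the ring's double bond. C3 bears an isopropoxy group through its oxygen, and C7 bears a trifluoromethyl group.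

On the right stand two molecules. One is carbon monoxide, C1 and O2, drawn with a formal minus charge on C1 and a formal plus charge on O2. The other is the open chain `CC(C)O[C:3](=[C:5]=[O:10])[C:7](=[O:4])C(F)(F)F`, in which C3, C5 and O10 make up the ketene and C7 and O4 the ketone.

O4-C1 breaks, which opens the ring at the oxygen, and C1-C5 breaks, which sets C1 free of the chain. No new bond joins two atoms that were apart on the left; the remaining changes are changes of drawn order between atoms already bonded. C1-O2, a double bond on the left, is a triple bond on the right. O4-C7 rises to a double bond. C5-C3 rises to a double bond. C3-C7 drops to a single bond.

Throughout this class one molecule becomes two; energies, geometries and harmonic frequencies alike come from B3LYP-D3(BJ)/def2-SVP, gas phase; both reaction energies are taken between the separate, relaxed molecules of the two sides, the reactant side's energy being taken off the product side's; each species counts as an ideal gas at 1 atm, 298.15 K. This step's reaction energy: 26.0 kcal/mol in electronic energy, 11.5 kcal/mol in free energy; the correction is -14.5 kcal/mol. The entropy term alone comes to -11.8 kcal/mol: two molecules move and turn freely where one did, and what was vibration is now free motion; the rest of the correction, -2.7 kcal/mol, is zero-point energy and thermal enthalpy. Over 8,144 computed steps of every class in which one molecule becomes two (up to 24 non-hydrogen atoms), -15.1 kcal/mol is the median correction, and from -17.1 kcal/mol to -13.3 kcal/mol lie four in five; where no class is known, take 15.1 kcal/mol off the electronic reaction energy and keep a margin of 2.0 kcal/mol. The margin is too narrow for some kinds of splitting, though, which take off about 18 kcal/mol. Set apart as this class, 350 counted steps show a median correction of -15.7 kcal/mol, with -16.2 kcal/mol to -14.9 kcal/mol for four in five; the step told here stands over that range. The reaction energy in free energy of a further step of this class is estimated by its electronic reaction energy less 15.7 kcal/mol, the margin being 0.8 kcal/mol, that range's farthest reach from its median; it is the correction's spread that the margin measures: how accurate the reaction energy is at this level is another matter. On this step, by the count of molecules alone, 26.0 kcal/mol less 15.1 kcal/mol gives 10.9 kcal/mol, 0.6 kcal/mol from the computed 11.5 kcal/mol: inside the count's margin of 2.0 kcal/mol. The class's rule, worked likewise: 26.0 kcal/mol less 15.7 kcal/mol gives 10.3 kcal/mol, 1.2 kcal/mol from the computed 11.5 kcal/mol, outside the class's margin of 0.8 kcal/mol; the nearer estimate is the coarser one. This step's electronic reaction energy is better taken from ωB97M-V/def2-TZVP, which on the same geometries gives +18.6 kcal/mol.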